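Reading the drawn structure of the reactant, `[H]/N=[C:7](\[NH-:3])[N@+:9](C)(N)[CH:8]=C`, one finds three nitrogen atoms gathered on the carbon C7. One is an imine nitrogen, doubly bonded to C7 and carrying a hydrogen. The next is N3, which bears one hydrogen and a formal negative charge. The remaining one is N9, which carries a formal positive charge and has four substituents: C7 itself, a methyl group, an amino group, and the vinyl carbon C8. The two formal charges thus sit on atoms that are both attached to C7, and the molecule is neutral overall. In the product, `[H]/N=[C:7](\[NH:3][CH:8]=C)[N:9](C)N`, the vinyl group is found on N3, and neither N3 nor N9 carries a formal charge.

The bookkeeping of the step is short. N3-C8 forms and N9-C8 breaks. The vinyl carbon moves from one nitrogen to its neighbour across C7, so the reacting atoms N3, C7, N9 and C8 close a ring of four atoms at the transition state. The methyl group and the amino group stay on N9, and the double bond of the vinyl group is drawn unchanged on both sides.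

Several matters remain open once the structures have been read. How high is the barrier for passing a vinyl carbon through a ring of four atoms? Where on the path does the transition state lie? Do the changes in the bonds come in a single episode or in separate ones? Where does each of the two bonds to C8 reach the midpoint of its change?

Two conventions are needed for what comes next. On energies, unless something else is named, an energy here is an electronic energy at B3LYP-D3(BJ)/def2-SVP in the gas phase, and a barrier is counted from the minimum at the reactant end of the path. On bonding, the bond orders are of Wiberg's kind, in the IAO basis.

The place to begin is the reactant end of the stretch, and the quantities to look at there are the distance from the anionic nitrogen to the vinyl carbon and the state of the bond that still holds that carbon on N9. The calculation gives the following: 2% into the stretch of the path in which the bonds change, the electronic energy at B3LYP-D3(BJ)/def2-SVP in the gas phase stands at 10.9 kcal/mol above the minimum at the reactant end of the path; N3-C8 is 2.19 Å long (bond order 0.11), N9-C8 is 1.51 Å long (0.92).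

The next thing to ask for is the top of the profile. For this migration the calculation gives a 27.6 kcal/mol barrier in electronic energy above the minimum at the reactant end of the path at B3LYP-D3(BJ)/def2-SVP in the gas phase. A single-point evaluation on the same geometries yields a 28.7 kcal/mol barrier in electronic energy above the minimum at the reactant end of the path at ωB97M-V/def2-TZVP//B3LYP-D3(BJ)/def2-SVP in the gas phase. As to its location, the transition state comes at 21% of the stretch of the path in which the bonds change, and judged by how far the bond changes have come, the transition state is early.

On the question of episodes, along the path the bonds change in one stage. The midpoints of the two bonds to C8 are given individually by the calculation: N3-C8 reaches half of its change at 22% of the stretch of the path in which the bonds change, and N9-C8 reaches half of its change at 28% of that stretch.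

What is left is the product end, where the points of interest are the contact between the vinyl carbon and its new nitrogen, the separation from N9, and the energy of the system relative to its start. According to the calculation, 100% into the stretch of the path in which the bonds change, the electronic energy at B3LYP-D3(BJ)/def2-SVP in the gas phase stands at -23.8 kcal/mol above the minimum at the reactant end of the path; N3-C8 is 1.42 Å long (bond order 1.03), N9-C8 is 2.58 Å long (0.02).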